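`N#Cc1cccc([C:1]#[N+:9][O-:8])c1.CC/[CH:4]=[CH:6]/C=O`

Nothing about this reaction is taken on trust; each claim waits for its number.

The bonds change inside a ring of five atoms: C1, N9 and O8 of the nitrile oxide `N#Cc1cccc([C:1]#[N+:9][O-:8])c1`, and C4 and C6 of the enal `CC/[CH:4]=[CH:6]/C=O`. In the first partner C1 hangs on a benzene ring that also carries a cyano group, N9 bears the formal positive charge and O8 the negative one. In the second partner C4 carries the ethyl group and C6 carries the aldehyde group. The product `CC[C@@H:4]1[C:1](c2cccc(C#N)c2)=[N:9][O:8][C@H:6]1C=O` is a five-membered heterocycle. Reading reactants against product gives the list of changes. C1-C4 forms. O8-C6 forms. C1-N9 drops to a double bond, and C4-C6 drops to a single bond. The whole reaction is `N#Cc1cccc([C:1]#[N+:9][O-:8])c1.CC/[CH:4]=[CH:6]/C=O>>CC[C@@H:4]1[C:1](c2cccc(C#N)c2)=[N:9][O:8][C@H:6]1C=O`.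

The drawing tells what changes and is silent on the rest. Do the two new bonds close in step, or does one of them run ahead? Where on the way does the energy pass its top? How high is that top, and where does the energy stand when the ring is closed? Each of these needs a number, and a number needs its conventions stated. On the energy side, energies are given in electronic energy at B3LYP-D3(BJ)/def2-SVP in the gas phase, unless something else is named, and a barrier is counted from the complex of the two partners. On the bonding side, by bond order is meant the Wiberg bond order in the IAO basis, by charge the IAO charge.

The walk starts at the reactant end. What has to be known there is how far apart the two pairs of atoms stand, C1 from C4 and O8 from C6, and what the energy is at that place. According to the calculation, at 4% of the stretch of the path in which the bonds change the electronic energy at B3LYP-D3(BJ)/def2-SVP in the gas phase is 11.3 kcal/mol above the complex of the two partners, with C1-C4 at 2.51 Å (bond order 0.08), O8-C6 at 2.64 Å (0.04).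

The next thing to look for is the top of the profile. A sceptic wants its position given on the same scale as the point just seen. On that scale the transition state comes at 32% of the stretch of the path in which the bonds change. Is that an early or a late place? The verdict is a computed one: judged by how far the bond changes have come, the transition state is early.

Then the height. The path's own profile yields a barrier of 16.1 kcal/mol in electronic energy above the complex of the two partners at B3LYP-D3(BJ)/def2-SVP in the gas phase. One method alone is thin ground for a height, and a second energy on the same geometry is at hand, namely a barrier of 18.7 kcal/mol in electronic energy above the complex of the two partners at ωB97M-V/def2-TZVP//B3LYP-D3(BJ)/def2-SVP in the gas phase.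

Now the question of sequence. A fair yardstick is the place where each new bond has gone through the middle of its own change. For the carbon-carbon bond, C1-C4 reaches half of its change at 42% of the stretch of the path in which the bonds change. For the oxygen-carbon bond, O8-C6 reaches half of its change at 60% of that stretch. The computed bond orders settle the sequence: along the path O8-C6 lags behind C1-C4. Does this mean a resting place between the two closures? Here the profile speaks plainly, and the path runs in one stage.

What remains is the product end. The things to inspect there are the same two distances, now inside the closed ring, their bond orders, and the energy against the starting complex. In the computed path, at 100% of the stretch of the path in which the bonds change the electronic energy at B3LYP-D3(BJ)/def2-SVP in the gas phase is 23.1 kcal/mol below the complex of the two partners, with C1-C4 at 1.55 Å (bond order 0.96), O8-C6 at 1.57 Å (0.85).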